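`O=[S:7]1(=O)[CH2:4][C:2](Cl)=[C:8](OC(F)(F)F)[CH2:5]1`

Two bonds have to break in this step, C4-S7 and C5-S7, and three bonds between carbons change their order: `O=[S:7]1(=O)[CH2:4][C:2](Cl)=[C:8](OC(F)(F)F)[CH2:5]1>>O=[S:7]=O.FC(F)(F)O[C:8]([C:2](Cl)=[CH2:4])=[CH2:5]`. C4-C2 rises to a double bond, C8-C5 rises to a double bond, and C2-C8 drops to a single bond. The drawing shows no bond forming between atoms that begin unbonded.

Read from the left, the reactant is a ring of five atoms: a sulfur that carries two oxygens, two methylene carbons, and two carbons joined by a double bond. Chlorine stands on C2, and the trifluoromethoxy group stands on C8. C4 is bonded to the chlorine-bearing C2, while C5 is bonded to C8, so the two bonds that break are different bonds in the drawn structure. On the right stand two molecules: the sulfur with its two oxygens, and an open chain of four carbons in the sequence C4, C2, C8, C5, which keeps the chlorine on C2 and the trifluoromethoxy group on C8.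

As drawn, from left to right, this step is a cheletropic loss of sulfur dioxide from a 3-sulfolene to a diene.

Several matters are open. Where along the path does the transition state lie? Do C4-S7 and C5-S7 part together or one after the other? How high is the barrier, and where does the product end of the path stand relative to the reactant end?

Energies are given in electronic energy at B3LYP-D3(BJ)/def2-SVP in the gas phase, unless something else is named, and a barrier is counted from the minimum at the reactant end of the path. The bond orders are of Wiberg's kind, in the IAO basis.

The atoms to watch are S7 and its two carbon neighbours. 3% into the stretch of the path in which the bonds change, the electronic energy at B3LYP-D3(BJ)/def2-SVP in the gas phase stands at 6.1 kcal/mol above the minimum at the reactant end of the path; C4-S7 is 1.87 Å long (bond order 0.70), C5-S7 is 1.90 Å long (0.69).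

From this point the eye moves on to the top of the energy profile. The transition state comes at 50% of the stretch of the path in which the bonds change. Judged by how far the bond changes have come, the transition state is central. For the height of that transition state, the calculation gives a barrier in electronic energy above the minimum at the reactant end of the path at B3LYP-D3(BJ)/def2-SVP in the gas phase that comes to 20.0 kcal/mol, set beside a barrier in electronic energy above the minimum at the reactant end of the path at ωB97M-V/def2-TZVP//B3LYP-D3(BJ)/def2-SVP in the gas phase that comes to 34.3 kcal/mol.

That leaves the pair of bonds at the sulfur. Does one of them part from S7 ahead of the other, or do the two go at once? C5-S7 reaches half of its change at 43% of the stretch of the path in which the bonds change, and C4-S7 reaches half of its change at 51% of that stretch.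

How many stages does the whole path have? The path has a single stage.

On the far side of the transition state, the same two bonds to S7 are the thing to look at once more. 76% into the stretch of the path in which the bonds change, the electronic energy at B3LYP-D3(BJ)/def2-SVP in the gas phase stands at 14.2 kcal/mol above the minimum at the reactant end of the path; C4-S7 is 2.55 Å long (bond order 0.15), C5-S7 is 2.68 Å long (0.10).

At 76% of that stretch the path is not yet at its end: the energy there lies 13.2 kcal/mol above the minimum at the product end of the path. For the step as a whole, the calculation arrives at a 1.0 kcal/mol reaction energy in electronic energy between the minima at the two ends of the path at B3LYP-D3(BJ)/def2-SVP in the gas phase. Oxidised sulfur needs a larger basis than def2-SVP. This step's reaction energy is better taken from ωB97M-V/def2-TZVP, which on the same geometries gives +13.4 kcal/mol.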